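`C/[C:2](=[N:3]\O)[C:13](=[O:9])[NH2:1]>>C[C:2]([N:3](O)[NH2:1])=[C:13]=[O:9]` and `O=C1C[C:5]2(O[CH2:7]2)[CH2:11]1>>O=C1C[C:5](O[CH3:7])=[CH:11]1`: these are the first reaction and the second reaction as drawn. What goes in, and which bonds are made and unmade? I begin with the first reaction.

What is the molecule? `C/[C:2](=[N:3]\O)[C:13](=[O:9])[NH2:1]` is an open chain. C2 carries a methyl group, a double bond to N3 and a single bond to C13. N3 bears a hydroxyl group; this end of the chain is an oxime. C13 is the carbon of a primary amide, doubly bonded to O9 and singly bonded to the amino nitrogen N1. Which bonds have to change to reach `C[C:2]([N:3](O)[NH2:1])=[C:13]=[O:9]`? C13-N1 breaks and N1-N3 forms: the amino group leaves the carbonyl carbon and arrives on the oxime nitrogen. C2-N3 drops to a single bond. C13-C2 rises to a double bond. What is there at the end that was absent at the start? There is a nitrogen-nitrogen bond, with N3 holding the hydroxyl group, the amino group and C2. There is also a ketene, in which C2, C13 and O9 stand in a row joined by two double bonds. The amide and the oxime are gone. And the shape at the saddle point? Four of the five named atoms form a ring there, and C13-O9, a bond that changes only in its computed order, lies outside it.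

How high is the barrier? Each barrier is counted from the minimum at the reactant end of the path; all stand at ωB97M-V/def2-TZVP on geometries from B3LYP-D3(BJ)/def2-SVP in the gas phase. Temperature 298.15 K; zero-point and thermal terms from the frequencies at B3LYP-D3(BJ)/def2-SVP. From electronic energy to free energy, the first reaction's barrier in kcal/mol reads 85.9, 84.3 (zero-point energy added), 83.8 (enthalpy), 85.0 (free energy, harmonic, 1 atm), 84.7 (free energy, low modes after Grimme, 1 M).

Now the second reaction, with the same questions. What goes in? `O=C1C[C:5]2(O[CH2:7]2)[CH2:11]1` is a spiro compound. A four-membered ring ketone shares one carbon with a three-membered ring ether, an epoxide. The shared carbon is C5. C7 is the methylene carbon of the epoxide. C11 is a methylene carbon of the ketone ring, placed between C5 and the carbonyl carbon, and H11 is one of its hydrogens. Which bonds have to change to reach `O=C1C[C:5](O[CH3:7])=[CH:11]1`? C11-H11 breaks and C7-H11 forms: the hydrogen passes from the ketone ring to the epoxide carbon. C5-C7 breaks, and the epoxide ring is open. C5-C11 rises to a double bond. What is new at the end? C7 has become the carbon of a methoxy group, still held to C5 through the oxygen. The ketone ring holds a carbon-carbon double bond that bears this methoxy group, an enol ether. And the saddle point? The reacting atoms form a ring of four atoms.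

The second reaction's barrier in kcal/mol: electronic energy 86.0; with zero-point energy 82.6; enthalpy 82.5; free energy (harmonic, 1 atm) 83.0; free energy (low modes after Grimme, 1 M) 82.7.

What do the drawings show side by side? In each, a group moves from one atom to the next atom but one, across a central carbon, and a new carbon-carbon double bond appears at that carbon. In each, the product holds the same atoms that the starting molecule held. The differences are many. One molecule is a chain with two nitrogen atoms, the other is made of two rings and has no nitrogen. One ends with two double bonds on a single carbon, the other with an opened ring. What moves is an amino group in one case and a single hydrogen in the other.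

Which of these points enters the bookkeeping of the energies? On the makeup of the two, in the second reaction a hydrogen is among the atoms whose bonds form or break, in the first reaction none is; both start from one molecule and end as one. What does zero-point energy do to each barrier? In the calculation, adding zero-point energy moves the second reaction's barrier by -3.4 kcal/mol and the first reaction's by -1.6 kcal/mol: the second reaction's step is the lower by 1.8 kcal/mol. What happens on the way from enthalpy to free energy? By the computed frequencies, from enthalpy to free energy (harmonic, 1 atm) the first reaction's barrier shifts by +1.2 kcal/mol and the second's by +0.5 kcal/mol: the two steps are about the same. Is either zero-point step unusual among reactions of its own kind? Among its kind, -1.6 kcal/mol is the first reaction's zero-point step; the 4,051 computed reactions from one molecule with no hydrogen among the atoms whose bonds form or break have a median of -1.8 kcal/mol, with the first tenth at -3.3 kcal/mol and the last at -0.8 kcal/mol: it lies between the two tenths. Likewise, the second reaction's zero-point step, -3.4 kcal/mol, lies between the first and the last tenth of the 2,900 computed reactions from one molecule with a hydrogen among the atoms whose bonds form or break: median -3.7 kcal/mol, first and last tenth -5.5 kcal/mol and -2.6 kcal/mol. Does the change of standard state touch either number? Moving the standard state from 1 atm to 1 M leaves both free-energy barriers as they are: in each reaction one species goes in and one saddle point comes out. Where do the two barriers stand relative to each other at either end of the walk? By the computed energies, the two barriers, within 1.0 kcal/mol of each other in electronic energy, lie 2.0 kcal/mol apart in free energy (low modes after Grimme, 1 M), the first reaction's the higher. And how common is this among other pairs? In this pair, the zero-point step is the lower where a hydrogen is among the atoms whose bonds form or break, as in 81 of 100 pairs of this kind.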